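The drawn reaction, `c12cc(sc1C(=O)[N:9](C2)[CH2:4]C[C@@](S(=O)(=O)C)(C(=O)NO)C)C#CC#CC(O)(C)C.[N:2]1(C(c2ccccc2C1=O)=O)[O:7]>>CS([C@](C)(C[CH:4][N:9]1C(=O)c2sc(C#CC#CC(O)(C)C)cc2C1)C(NO)=O)(=O)=O.c1c2c(ccc1)C([N:2](C2=O)[OH:7])=O`, places C4 of the substrate between N9 and a methylene carbon. N9 is the nitrogen of a lactam fused to a thiophene ring. The methylene carbon next to C4 is joined to a quaternary carbon that bears a methyl, a methylsulfonyl and a hydroxamic acid group. In the phthalimide oxyl, O7 is bonded to N2, and N2 has two carbonyl carbons as neighbours. In kind, the step is a hydrogen atom transfer to the phthalimide N-oxyl radical. H4-O7 forms and C4-H4 breaks. The product derived from the substrate carries its radical centre at C4.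

The forecaster was shown the structures, the bonds that change, the method and what was asked, and no number. From the structures one would expect the lone pair on N9 to stabilise the radical developing at C4. The forecaster reasoned that the lactam carbonyl would share that lone pair, so the stabilisation should be only partial. It also argued that the methylsulfonyl and hydroxamic acid groups would withdraw electron density through the chain, and that this should push the barrier upward. The forecaster pictured the hydrogen roughly central between carbon and oxygen at the transition state. It reasoned that oxygen-hydrogen bonds should be intrinsically shorter, so H4-O7 should be the shorter of the two bonds there.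

How long are the two bonds at the transition state? The calculation returns C4-H4 at 1.09 Å at the reactant end and H4-O7 at 0.98 Å in the path's last minimum. The structure between them has an H4-O7 separation of 1.25 Å and C4-H4 at 1.31 Å at the transition state. On the oxygen side, the forecast of 1.20 Å for H4-O7 lay 0.05 Å too short. The guess of 1.31 Å for C4-H4 came out right to the printed digit. The bond from C4 to the lactam nitrogen appears as N9-C4 at 1.45 Å at the reactant end of the path, N9-C4 at 1.39 Å at the saddle and N9-C4 at 1.36 Å in the path's last minimum. The oxyl partner contributes N2-O7 at 1.25 Å at the start of the path, N2-O7 at 1.32 Å in the transition structure and N2-O7 at 1.36 Å in the path's last minimum.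

How large is the barrier? For the energies, gas-phase electronic energy is meant, counted from the complex of the two partners. Both geometries and energies were taken from a neural network potential, OrbMol v2. The potential mimics ωB97M-V with def2-TZVPD. Every electronic energy holds a correction from a small network taught on like steps at the potential's target DFT level. The computation returns a 21.0 kcal/mol barrier. The blind forecast of 14.0 kcal/mol for the barrier came out 7.0 kcal/mol too low. Where the step comes to rest, the hydrogen transfer carries a 4.4 kcal/mol reaction energy, between the two end minima, the products lying together as one complex. A single arrangement and conformer of the partners was followed, and a lower one may exist. Zero-point energy is missing from the electronic energies, while a hydrogen moves in this step. The drawing leaves out a hydrogen bond from the former H4 to a carbonyl oxygen (two bonds from N9), present at the end.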